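In `COC(=O)[N-:4][N+:3](C)=[CH2:2].N#CC[CH:6]=[CH2:1]>>COC(=O)[N:4]1[N:3](C)[CH2:2][C@@H:6](CC#N)[CH2:1]1`, C2-C6 and N4-C1 are new bonds, and C2-N3 and C6-C1 each drop to a single bond.

As drawn, from left to right, this step is a 1,3-dipolar cycloaddition of an azomethine imine to an alkene.

What does the left-hand molecule bring to these bonds? `[CH2:2]=[N+:3](C)[N-:4]C(=O)OC` is the azomethine imine, a neutral molecule with two formal charges on neighbouring nitrogen atoms. C2 is a methylene carbon, doubly bonded to N3. N3 carries a methyl group and the formal positive charge. N4 carries the formal negative charge and a methoxycarbonyl group.

What does its partner bring? `[CH2:1]=[CH:6]CC#N` is the alkene, and C6-C1 is its double bond. C1 is a methylene end with two hydrogens. C6 carries one hydrogen and the cyanomethyl group, a methylene carbon that bears the cyano group.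

What stands on the product side? `COC(=O)[N:4]1[CH2:1][C@H:6](CC#N)[CH2:2][N:3]1C` is a single molecule with a five-membered ring, whose atoms run N4, N3, C2, C6, C1 and back to N4. The formal charges on N3 and N4 are gone. C2 and C1 are both ring methylene carbons, one bonded to N3 and the other to N4. C6 is the ring carbon with the cyanomethyl group and one hydrogen, and it is a stereocentre, drawn with one configuration.

All energies are electronic energies in the gas phase; reaction energies are differences between the separate, relaxed molecules of the two sides; one set of geometries, optimised at B3LYP-D3(BJ)/def2-SVP, serves both levels.

For this step the calculation gives a reaction energy of -49.5 kcal/mol at M06-2X/def2-TZVP and of -52.5 kcal/mol at ωB97M-V/def2-TZVP: the reaction energy shifts by -3.0 kcal/mol.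

Among the 238 steps counted for this class, the shift has its median at -2.9 kcal/mol; -3.4 kcal/mol to -2.3 kcal/mol holds eight of ten; this step is among those counted and lies inside that span.

With a further step of this class in hand, the class's rule gives its reaction energy at ωB97M-V/def2-TZVP as the one at M06-2X/def2-TZVP less 2.9 kcal/mol, usually to within 0.6 kcal/mol (how far the span above reaches from its median); what the margin covers is the shift's spread among the counted steps, not the error of either level.

Applied to this step, the rule turns -49.5 kcal/mol into -52.4 kcal/mol (less 2.9 kcal/mol), where ωB97M-V/def2-TZVP gives -52.5 kcal/mol, a gap of 0.1 kcal/mol, inside the margin.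

How often such an estimate holds was counted on some computed cases of the class; for further cases it may hold less often.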